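What sits on and next to the reacting atoms in `[CH:5]#[N+:7][NH-:1].CC(C)(C)OC(=O)[CH:4]=[CH2:8]>>CC(C)(C)OC(=O)[C@H:4]1[CH:5]=[N:7][NH:1][CH2:8]1`? C5 carries one hydrogen and is triply bonded to N7, which bears a formal positive charge. N1, joined to N7, carries one hydrogen and a formal negative charge. In the other molecule, C4 carries one hydrogen and the tert-butyl ester group, attached through its carbonyl carbon, and C8 is a methylene end, double-bonded to C4.

The step drawn here, read from left to right, is a 1,3-dipolar cycloaddition of a nitrile imine to an alkene.

Which bonds are new on the product side? The product is one neutral molecule, built on a five-membered ring of C4, C5, N7, N1 and C8. Two bonds are new: C5-C4 forms between the carbon of the triple bond and the carbon bearing the ester group, and N1-C8 forms between the negatively charged nitrogen and the methylene end.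

What is gone? No connection between two atoms is lost. C5-N7, triple on the left, is drawn double on the right, and C4-C8 drops to a single bond. The formal charges on N7 and N1 are gone as well.

What does the new ring carry? C4 is a stereocentre, drawn with one configuration, and holds the ester group and one hydrogen.

A reaction energy is the difference between the separate, relaxed molecules of the two sides; the energies are electronic, in the gas phase; both levels are run on one set of geometries, from B3LYP-D3(BJ)/def2-SVP. The reaction energy of this step is -56.6 kcal/mol at B3LYP/def2-SVP, -61.8 kcal/mol at B3LYP-D3(BJ)/def2-SVP: the reaction energy shifts by -5.2 kcal/mol. Within the class, over 323 counted steps, the median shift is -7.1 kcal/mol, with eight of ten between -9.2 kcal/mol and -5.6 kcal/mol; this step, one of those counted, lies over that span. As to a further step of the class, the estimate of the reaction energy at B3LYP-D3(BJ)/def2-SVP is the value at B3LYP/def2-SVP less 7.1 kcal/mol; 2.1 kcal/mol is the margin, that span's farthest reach from its median; it is the shift's spread that the margin measures: how near either level comes to the true value is another matter. Applied to this step, the rule turns -56.6 kcal/mol into -63.7 kcal/mol (less 7.1 kcal/mol), against -61.8 kcal/mol at B3LYP-D3(BJ)/def2-SVP; the two values lie 1.9 kcal/mol apart, inside the margin; since the margin is the span's longer side, a step beyond the end nearer the median can still lie inside it.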